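`C[S:4][O:2][C:9]1([C:1]#[C:3]c2cccnc2)CCC1`

One swap separates the two substrates: the group on C3. The first is `C[S:4][O:2][C:9]1([C:1]#[C:3]c2cccnc2)CCC1`, with 3-pyridyl on C3, and the second is `CSOC1(C#Cc2c(F)c(F)c(F)c(F)c2F)CCC1`, with pentafluorophenyl there. All the rest is shared. Each substrate has a methyl group on sulfur, a sulfur-oxygen link, and a four-membered carbon ring that carries that oxygen and the alkyne.

Drawn for the 3-pyridyl member, the step is `C[S:4][O:2][C:9]1([C:1]#[C:3]c2cccnc2)CCC1>>C[S@@:4](=[O:2])[C:3](c1cccnc1)=[C:1]=[C:9]1CCC1`. Reading the labels: S4 sits on O2, O2 sits on C9, and C9 carries C1, the alkyne carbon joined to C3. C3-S4 forms, and C9-O2 breaks. O2-S4 rises to a double bond, C1-C9 rises to a double bond, and C3-C1 drops from triple to double. The product is an allene with a sulfoxide on C3. The five atoms C3, C1, C9, O2 and S4 make up the ring at the transition state.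

So the varied group stands directly on an atom that gains a bond. That leaves three open questions. Does the swap move the barrier, and by how much? How far has C3-S4, the bond at the changed carbon, come compared with C9-O2, at the other end of the ring? Where does each member end up?

Barrier, then. Unless something else is named, an energy here is an electronic energy at ωB97M-V/def2-TZVP on geometries from B3LYP-D3(BJ)/def2-SVP in the gas phase and a barrier is counted from the minimum at the reactant end of the path. From the pentafluorophenyl member to the 3-pyridyl member the barrier in electronic energy above the minimum at the reactant end of the path at ωB97M-V/def2-TZVP//B3LYP-D3(BJ)/def2-SVP in the gas phase goes down by 1.6 kcal/mol, from 24.6 kcal/mol to 23.0 kcal/mol.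

Now the saddle points, bond by bond. The bond orders are of Wiberg's kind, in the IAO basis, at B3LYP-D3(BJ)/def2-SVP. C3-S4 is the bond to look at, with C9-O2 as its partner. How do the two stand in the pentafluorophenyl member? At the transition state of the pentafluorophenyl member, C3-S4 and C9-O2 are about equally far along. And in the other member? C3-S4 and C9-O2 are about equally far along at the transition state of the 3-pyridyl member. Setting the pair next to each other, the two members are about the same in the mean share of their change in bond order that the two forming and breaking bonds have made, the share of its change in bond order that C3-S4 has made, the share of its change in bond order that C9-O2 has made and the synchronicity, all at the transition state. Where along the path do the saddle points stand? The transition state is central in both members.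

Then the far end of the path, the allene of each member. The reaction energy in electronic energy between the minima at the two ends of the path at ωB97M-V/def2-TZVP//B3LYP-D3(BJ)/def2-SVP in the gas phase for the 3-pyridyl member, 3.0 kcal/mol, is lower than that for the pentafluorophenyl member, 5.0 kcal/mol.

One last look at the barriers, using the energies from the geometry calculation itself. The step shows a barrier of 21.8 kcal/mol in electronic energy above the minimum at the reactant end of the path at B3LYP-D3(BJ)/def2-SVP in the gas phase for the 3-pyridyl member. Beside it stands a barrier of 23.0 kcal/mol in electronic energy above the minimum at the reactant end of the path at B3LYP-D3(BJ)/def2-SVP in the gas phase for the pentafluorophenyl member. By experiment this kind of rearrangement runs downhill, even where a calculation makes it uphill: in solution, propargylic sulfenates as a rule turn wholly into the allenyl sulfoxides.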